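`CO[C-:4]([CH:6]=[CH2:7])[N+:2]#[C:5]C>>CO[C:4]1=[CH:6][CH2:7][C:5](C)=[N:2]1`

`C[Si](C)(C)[C-:4]([CH:6]=[CH2:7])[N+:2]#[C:5]C>>C[Si](C)(C)[C:4]1=[CH:6][CH2:7][C:5](C)=[N:2]1`

The pair shown is made of two reactions of a single class: each time, from left to right as drawn, a 1,5-electrocyclisation of a C-vinyl nitrile ylide.

Common to both members: one open-chain molecule on the left-hand side, one ring molecule on the right-hand side, and the same labelled skeleton. On the left-hand side, C4 carries a formal negative charge and is bonded to N2, which carries a formal positive charge and is triple-bonded to C5. C5 bears a methyl group, and C4 bears a vinyl unit, with C6 double-bonded to the methylene end C7. The right-hand side of each reaction is a five-membered ring. That ring closes through a new bond, C5-C7. C4-C6 rises to a double bond, and C6-C7 drops to a single bond. Between N2 and C5, the triple bond of the left-hand side is a double bond on the right-hand side. The two formal charges are gone. The one group that is changed is on C4: a methoxy group, bonded through oxygen, in the methoxy member, and a trimethylsilyl group, bonded through silicon, in the trimethylsilyl member. On each side it sits directly on C4, an atom whose bonds change; C6 and N2 lie between C4 and the two ends of C5-C7.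

A difference of 1.0 kcal/mol or less is too close to call; above that, the lower reaction energy is the more negative or less positive one; both reaction energies are defined alike: the difference between the reactant and the product, each at its lowest located minimum, with the left-hand side subtracted; the same structures, optimised at B3LYP-D3(BJ)/def2-SVP, are used for both kinds of energy, and the harmonic frequencies come from that level; the reaction energies compared come from the single level B3LYP-D3(BJ)/def2-SVP, for the gas phase; each free energy is that of ideal gases at 1 atm and 298.15 K.

The methoxy member has a reaction energy of -45.8 kcal/mol in electronic energy, the trimethylsilyl member one of -38.9 kcal/mol; the methoxy member's reaction energy is the lower of the two, by 6.9 kcal/mol.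

The methoxy member's reaction energy in free energy amounts to -41.8 kcal/mol, the trimethylsilyl member's to -36.2 kcal/mol: the methoxy member is lower in reaction energy by 5.6 kcal/mol.

Subtracting the methoxy member's reaction energy from the trimethylsilyl member's gives the energy of a formal exchange: the trimethylsilyl member's reaction forwards, the methoxy member's backwards.

The shifts from electronic energy to free energy are +4.0 kcal/mol (the methoxy member) and +2.7 kcal/mol (the trimethylsilyl member); the difference was +6.9 kcal/mol and becomes +5.6 kcal/mol: a change of 1.3 kcal/mol.

The count for this class covers 121 pairs built from 108 reactions: one reaction energy shifts by 3.9 kcal/mol and a pair's difference by 0.7 kcal/mol (median sizes); in eight pairs out of ten the difference changes by 1.1 kcal/mol at most; a lower member is named in electronic energy in 82 pairs; in free energy that member stays lower in 79, gives way in none, and the call is too close in 3; this pair is one of the pairs counted for the class.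

In the case of one more pair from this class, no correction is applied: the difference in electronic energy is taken over in free energy, and eight times out of ten that misses by 1.1 kcal/mol or less; of the 82 ranked pairs the ranking survives in 79; single reaction energies are shifted at least twice as much, 3.9 kcal/mol against 0.7 kcal/mol in the median; whether the harmonic treatment is right in itself, these counts do not say.

For this pair the rule is off by 1.3 kcal/mol, a miss outside the 1.1 kcal/mol that covers eight pairs in ten; the ranking is the same both times: the methoxy member lies lower in electronic energy and in free energy.

How often such an estimate holds was counted on some computed cases of the class; for further cases it may hold less often.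

The electronic reaction energies are better taken from ωB97M-V/def2-TZVP, which on the same geometries gives -54.4 kcal/mol for the methoxy member and -49.0 kcal/mol for the trimethylsilyl member.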